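A: Take the reactant `[H]/N=[C:4]1\C[C:5]1(C)[N:6]=[N+:9]=[C-:8]C`. C4 and C5 are two corners of a three-membered ring, and an unlabelled methylene group is the remaining corner. C4 carries an exocyclic imine whose nitrogen bears a hydrogen. C5 carries a methyl group and the nitrogen N6.

B: And beyond N6?

A: A chain: N6 is drawn with a double bond to N9, N9 has a formal positive charge and a double bond to C8, and C8 has a formal negative charge and a methyl group.

B: The product?

A: It is `[H]/N=[C:4]1\C[C:5](C)=[N:6][N:9]=[C:8]1C`, a six-membered ring. Going round it: C4, the methylene carbon, C5, N6, N9, C8 and back to C4. The imine stays on C4, and the two methyl groups stay on C5 and C8.

B: Then which bonds must change?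

A: C8-C4 forms. C4-C5 breaks, which opens the small ring. As drawn, C5-N6 rises to a double bond and N9-N6 drops to a single bond. The reacting atoms C4, C5, N6, N9 and C8 make a ring of five atoms at the transition state.

B: My questions, then. Where on the path does the transition state lie? Do the bonds change in one go or in separate stages? How high is the barrier?

A: Two conventions are needed to follow the path. For the energies, barriers are counted from the minimum at the reactant end of the path; unless something else is named they are given in electronic energy, in the gas phase, at B3LYP-D3(BJ)/def2-SVP. For the bonding, by bond order is meant the Wiberg bond order in the IAO basis, by charge the IAO charge.

B: Start near the reactant end. How do C8 and C4 stand to each other there, and what does the ring bond look like?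

A: The calculation gives that at 3% of the stretch of the path in which the bonds change the electronic energy at B3LYP-D3(BJ)/def2-SVP in the gas phase is 21.5 kcal/mol above the minimum at the reactant end of the path, with C8-C4 at 2.45 Å (bond order 0.09), C4-C5 at 1.52 Å (0.91).

B: Now the position of the saddle point.

A: In the calculation the transition state comes at 20% of the stretch of the path in which the bonds change, and judged by how far the bond changes have come, the transition state is early.

B: And the height there?

A: The calculation gives a barrier of 27.5 kcal/mol in electronic energy above the minimum at the reactant end of the path at B3LYP-D3(BJ)/def2-SVP in the gas phase. With the second functional on the same geometry it gives a barrier of 27.3 kcal/mol in electronic energy above the minimum at the reactant end of the path at ωB97M-V/def2-TZVP//B3LYP-D3(BJ)/def2-SVP in the gas phase.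

B: On to the question of stages.

A: The calculation finds that along the path the bonds change in one stage. For the two carbon-carbon bonds it finds that C8-C4 reaches half of its change at 30% of the stretch of the path in which the bonds change, and that C4-C5 reaches half of its change at 34% of that stretch.

B: Then look in the middle of the stretch. What are the two distances around C4 there, and where is the energy?

A: The calculation gives that at 50% of the stretch of the path in which the bonds change the electronic energy at B3LYP-D3(BJ)/def2-SVP in the gas phase is -5.6 kcal/mol above the minimum at the reactant end of the path, with C8-C4 at 1.87 Å (bond order 0.77), C4-C5 at 1.93 Å (0.20).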